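`Br[C:2]#[N+:6][O-:9].C[CH:4]=[O:3]`

Study notes on this step, for later use. Start with the neighbours of the reacting atoms. C2 carries the bromine and is triply bonded to N6, and N6 also bears O9. N6 has the formal positive charge and O9 the formal negative one. On the other partner, C4 carries a methyl group and a hydrogen and is doubly bonded to O3. The reaction as drawn is `Br[C:2]#[N+:6][O-:9].C[CH:4]=[O:3]>>C[C@@H:4]1[O:9][N:6]=[C:2](Br)[O:3]1`.

The step drawn here, read from left to right, is a 1,3-dipolar cycloaddition of a nitrile oxide to a carbonyl group.

Now the bookkeeping. Two bonds form: C2-O3 joins the bromine-bearing carbon to the carbonyl oxygen, and O9-C4 joins the negatively charged oxygen to the carbonyl carbon. The drawing shows no bond breaking outright. O3-C4 drops to a single bond, and C2-N6 is drawn triple on the left and double on the right. The product is a ring of five atoms: two carbons, two oxygens and one nitrogen. Walking round it goes from C4 to O9 to N6 to C2 to O3 and back to C4. N6 and O9 are both neutral as drawn there. C4 ends up with four different neighbours (methyl, hydrogen, O3 and O9), and the drawing fixes one configuration at that centre. The bromine stays on C2, and the methyl group stays on C4.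

Now the path. From here on, unless something else is named, an energy here is an electronic energy at B3LYP-D3(BJ)/def2-SVP in the gas phase and a barrier is counted from the complex of the two partners. Also, by bond order is meant the Wiberg bond order in the IAO basis, by charge the IAO charge.

Eyes on C2 with O3, and on O9 with C4. Where does the transition state lie? At 39% of the stretch of the path in which the bonds change, the electronic energy at B3LYP-D3(BJ)/def2-SVP in the gas phase is 15.3 kcal/mol above the complex of the two partners, with C2-O3 at 1.98 Å (bond order 0.30), O9-C4 at 2.14 Å (0.29).

How high is the barrier of this step? The step has a barrier that comes to 15.3 kcal/mol above the complex of the two partners, in electronic energy at B3LYP-D3(BJ)/def2-SVP in the gas phase. Beside it stands a barrier that comes to 16.0 kcal/mol above the complex of the two partners, in electronic energy at ωB97M-V/def2-TZVP//B3LYP-D3(BJ)/def2-SVP in the gas phase.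

Is the transition state early or late? Early or late is judged here by the bond orders: on average the two forming bonds have come 29% of their way at the transition state (early under 40%, late over 60%), which makes it early; the place on the way, in per cent of the stretch, is a second measure.

Along the path the bonds change in one stage.

Take the same two pairs once more, C2 with O3 and O9 with C4, on the product side of the summit. At 97% of the stretch of the path in which the bonds change, the electronic energy at B3LYP-D3(BJ)/def2-SVP in the gas phase is 25.1 kcal/mol below the complex of the two partners, with C2-O3 at 1.40 Å (bond order 1.01), O9-C4 at 1.57 Å (0.86).

From the point at 97% of that stretch the energy has 6.1 kcal/mol yet to fall to the minimum at the product end of the path. The step has a reaction energy that comes to -31.2 kcal/mol between the minima at the two ends of the path, in electronic energy at B3LYP-D3(BJ)/def2-SVP in the gas phase. On the same geometries the more reliable ωB97M-V/def2-TZVP gives this step a reaction energy of -40.6 kcal/mol.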